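Start with the bonds to be made and broken, labelled in this drawing: `CC[N+:1](=[CH2:9])[O-:6].CO[C:7](C)=[CH2:3]>>CC[N:1]1[CH2:9][C@@:7](C)(OC)[CH2:3][O:6]1`. As drawn, from left to right, this step is a 1,3-dipolar cycloaddition of a nitrone to an alkene. The nitrone is `[CH2:9]=[N+:1]([O-:6])CC`: its nitrogen, N1, carries an ethyl group, a double bond to the methylene carbon C9 and a single bond to O6. N1 bears the formal positive charge and O6 the formal negative charge. The alkene is `[CH2:3]=[C:7](C)OC`, with a methyl group and a methoxy group on C7; its other alkene carbon, C3, is a methylene end. C9-C7 forms, joining the nitrone carbon to the alkene carbon with those two groups. O6-C3 forms, joining the oxygen to the methylene end. C9-N1 drops to a single bond, and C7-C3 drops to a single bond. No drawn bond breaks outright. The product, `CC[N:1]1[CH2:9][C@@:7](C)(OC)[CH2:3][O:6]1`, is an uncharged five-membered ring of N1, C9, C7, C3 and O6. C7 is a stereocentre in the drawn product. No structure was relaxed in a solvent model: each such model acts on the gas-phase geometries as they are; barriers are heights above the separated molecules; every barrier here is an electronic energy at B3LYP-D3(BJ)/def2-SVP. This step's barrier is 16.1 kcal/mol in the gas phase and 17.9 kcal/mol in a conductor-like polarizable continuum model of toluene, and the shift is +1.8 kcal/mol. Among the steps counted for the class, 489 in all, a median shift of +1.6 kcal/mol is found, and a span of +0.9 kcal/mol to +2.4 kcal/mol for eight of ten; this step belongs to those counted and lies within that span. Where a further step of this class comes in, its barrier in the gas phase plus 1.6 kcal/mol stands for the one in the conductor-like model of toluene; the margin on that is 0.8 kcal/mol, the span's greatest distance from the median; that margin is on the change of medium alone. On the present step 16.1 kcal/mol plus 1.6 kcal/mol comes out at 17.7 kcal/mol; the calculation in the conductor-like model of toluene gives 17.9 kcal/mol, a distance of 0.2 kcal/mol, inside the margin; without the 1.6 kcal/mol of the rule the gap is 1.8 kcal/mol.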